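`C[CH2:3][OH:8].COC(C)(C)[CH:4]=[O:5]>>C[CH:3]=[O:8].COC(C)(C)[CH2:4][OH:5]`

`C[CH2:3][OH:8].CC(C)(CC#N)[CH:4]=[O:5]>>C[CH:3]=[O:8].CC(C)(CC#N)[CH2:4][OH:5]`

As drawn, from left to right, either reaction is an uncatalysed transfer of two hydrogens from an alcohol to a carbonyl group.

The alcohol is the same in both reactions: ethanol, with C3 as the carbon that bears the oxygen O8, H3 on C3 and H8 on O8. The working end of the carbonyl partner is the same too: an aldehyde group, with C4 as its carbon and O5 as its oxygen. C4 is attached to a carbon that has no hydrogen and bears two methyl groups. Two bonds form, H3-C4 and H8-O5, and two break, H3-C3 and O8-H8. C3-O8 rises to a double bond and C4-O5 drops to a single bond. The one difference is the third substituent on the carbon next to C4. In the methoxy member it is a methoxy group, joined through its oxygen. In the cyanomethyl member it is a cyanomethyl group, a methylene carbon bearing a cyano group, joined through that methylene carbon. Neither group sits on a reacting atom; each is attached to the neighbour of C4. Both reactions turn ethanol into acetaldehyde. The aldehyde of each member becomes a primary alcohol, with its methoxy or cyanomethyl group still in place.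

Gaps of 1.0 kcal/mol or less are left uncalled; the level and the medium stay the same throughout: B3LYP-D3(BJ)/def2-SVP, in the gas phase; the geometries come from B3LYP-D3(BJ)/def2-SVP for both kinds of energy, the harmonic frequencies from the same level; either member's barrier starts from the separated molecules; a free energy here means 298.15 K and an ideal gas at 1 atm for every molecule; two freely moving molecules have become one body at the saddle point, which trades translation and rotation for vibration, and the free energy counts this trade where the electronic energy does not.

The methoxy member's barrier stands at 16.6 kcal/mol and the cyanomethyl member's at 17.3 kcal/mol in electronic energy: 0.7 kcal/mol apart, and so too close to call.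

In free energy the calculation gives 26.1 kcal/mol for the methoxy member and 27.5 kcal/mol for the cyanomethyl member: the methoxy member has the lower one, by 1.4 kcal/mol.

With the change of the kind of energy the methoxy member's barrier moves by +9.5 kcal/mol and the cyanomethyl member's by +10.2 kcal/mol; the gap between the two, counted as the cyanomethyl member's barrier less the methoxy member's, changes from +0.7 kcal/mol to +1.4 kcal/mol, by 0.7 kcal/mol.

With 250 pairs of 226 reactions of this class counted, barriers move by 9.8 kcal/mol in the median, gaps by 0.5 kcal/mol, each taken without its sign; in eight of ten pairs the gap moves by 0.9 kcal/mol at most; where the gap is called in electronic energy, in 136 pairs, the order holds in free energy in 110, turns in none and is too close to call in 26; the count holds this pair too.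

As for a further pair of this class, the gap in electronic energy stands for the gap in free energy, give or take 0.9 kcal/mol in eight cases of ten; the barriers themselves move at least twice as far: 9.8 kcal/mol in the median against 0.5 kcal/mol; these numbers are on the change of the kind of energy alone, not on how true the harmonic treatment is.

Here the gap moves by 0.7 kcal/mol and so lies within the 0.9 kcal/mol that eight of ten keep; the order of the two is too close to call in electronic energy and called in free energy, with the methoxy member the lower.

How often such an estimate holds was counted on some computed cases of the class; for further cases it may hold less often.

Outside that comparison, on the same geometries, the more reliable ωB97M-V/def2-TZVP gives electronic barriers of 25.7 kcal/mol for the methoxy member and 26.2 kcal/mol for the cyanomethyl member.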